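`CO[C@H:7]([CH:9]=[CH2:2])[O:3][C:6](N(C)C)=[CH2:8]`

A: Begin with the bonds. C8-C2 forms, and O3-C7 breaks. Those two changes turn `CO[C@H:7]([CH:9]=[CH2:2])[O:3][C:6](N(C)C)=[CH2:8]` into `CO/[CH:7]=[CH:9]\[CH2:2][CH2:8][C:6](N(C)C)=[O:3]`.

B: And the bonds between them?

A: Read them off the drawings. C6-O3 rises to a double bond, and C7-C9 rises to a double bond. C8-C6 drops to a single bond, and C9-C2 drops to a single bond. The methoxy group stays on C7, the dimethylamino group stays on C6.

B: What do the reacting atoms look like at the saddle point?

A: A ring of six atoms, boat in shape: C2, C9, C7, O3, C6 and C8. The saddle point and the minima on both sides were optimised at B3LYP-D3(BJ)/def2-SVP in the gas phase; every other level is a single point on those geometries.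

B: Then my questions are these. How high is the barrier at the level of the geometries? What does each of the other levels give for it? And how does the reaction energy come out at each?

A: A convention before any energy: unless something else is named, an energy here is an electronic energy at B3LYP-D3(BJ)/def2-SVP in the gas phase, and a barrier is counted from the reactant at its lowest located minimum.

B: Go on, the barriers.

A: In the order of the names, with the saddle point and the minima on both sides kept as optimised at B3LYP-D3(BJ)/def2-SVP, the barrier in electronic energy above the reactant at its lowest located minimum in the gas phase comes to 17.4 kcal/mol at B3LYP-D3(BJ)/def2-SVP, 17.0 kcal/mol at B3LYP-D3(BJ)/def2-TZVP, 20.3 kcal/mol at PBE0-D3(BJ)/def2-TZVP and 24.4 kcal/mol at ωB97X-D/def2-SVP.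

B: Now the reaction energies, same order.

A: At the level of the geometries the calculation finds a reaction energy of -32.2 kcal/mol in electronic energy between the separate, relaxed molecules of the two sides at B3LYP-D3(BJ)/def2-SVP in the gas phase. The next level has a reaction energy of -30.8 kcal/mol in electronic energy between the separate, relaxed molecules of the two sides at B3LYP-D3(BJ)/def2-TZVP//B3LYP-D3(BJ)/def2-SVP in the gas phase. Then comes a reaction energy of -31.8 kcal/mol in electronic energy between the separate, relaxed molecules of the two sides at PBE0-D3(BJ)/def2-TZVP//B3LYP-D3(BJ)/def2-SVP in the gas phase. The remaining one is a reaction energy of -33.5 kcal/mol in electronic energy between the separate, relaxed molecules of the two sides at ωB97X-D/def2-SVP//B3LYP-D3(BJ)/def2-SVP in the gas phase.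

B: Back to the barrier. What is each shift against the level of the geometries?

A: One at a time: going from B3LYP-D3(BJ)/def2-SVP to B3LYP-D3(BJ)/def2-TZVP//B3LYP-D3(BJ)/def2-SVP, in electronic energy in the gas phase, moves the barrier, counted from the reactant at its lowest located minimum, by 0.4 kcal/mol, which counts as about the same.

B: And the next level in the row?

A: There, going from B3LYP-D3(BJ)/def2-SVP to PBE0-D3(BJ)/def2-TZVP//B3LYP-D3(BJ)/def2-SVP, in electronic energy in the gas phase, raises the barrier, counted from the reactant at its lowest located minimum, by 2.9 kcal/mol.

B: That leaves one.

A: For it, going from B3LYP-D3(BJ)/def2-SVP to ωB97X-D/def2-SVP//B3LYP-D3(BJ)/def2-SVP, in electronic energy in the gas phase, raises the barrier, counted from the reactant at its lowest located minimum, by 7.0 kcal/mol.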